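`[CH2:1]1[CH2:4][N:5]([CH2:7][CH2:3][N:6]1c1c(=O)c(=O)c1/C=C/c1c(cccc1)Cl)[CH2:2]C1CCCCC1`

Take the groups beside the moving part first: a cyclobutenedione ring sits on N6, and a cyclohexylmethyl arm hangs from N5 through C2. The dione ring also carries a styryl group on its neighbouring carbon, and that group ends in a chlorophenyl ring. `[CH2:1]1[CH2:4][N:5]([CH2:7][CH2:3][N:6]1c1c(=O)c(=O)c1/C=C/c1c(cccc1)Cl)[CH2:2]C1CCCCC1` The moving part is the piperazine ring itself, read round as C3-C7-N5-C4-C1-N6. What happens here is a piperazine ring leaving its chair. Every bond stays in place throughout, and the whole question concerns the shape of that ring. Both geometries and energies were produced by OrbMol v2, a neural network potential. Before any figure came out, the drawing and the motion went to a forecaster.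

The forecaster took the start for a strained chair, reasoning that the cyclohexylmethyl arm on N5 stood axial through C2 and pressed on the axial hydrogens of C1 and C3. It judged that this strain would ease as the ring twisted and the arm swung away from those hydrogens. It read N6 as almost flat, donating its lone pair into the electron-poor dione, and this made torsions about N6 cheaper to change. It expected the contacts of C1 and C3 with the carbonyl and styryl sides to change only a little, and it treated the styryl and chlorophenyl groups as remote spectators. Starting from a plain saturated ring of this kind, it reasoned that the relief at the arm and the easy N6 would each lower the barrier and the twist-boat. It left N5 pyramidal, perhaps flattening slightly at the transition. It therefore settled on a moderate barrier with a shallow well behind it.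

Here is what the calculation gave. The ring begins as a chair and ends as a twist-boat. In the chair, C2 on N5 is axial. A chair with an axial group need not be the lower of the ring's two chairs. Now for the energy ladder along this path. The measure is gas-phase electronic energy, from the starting minimum. The ring makes a climb of 5.7 kcal/mol to the saddle point. One initial conformer stands behind the barrier. The second minimum sits 2.7 kcal/mol above the first, and from there the ring faces a return barrier of 3.0 kcal/mol. For the barrier the guess was 8.5 kcal/mol, 2.8 kcal/mol too high. On end minus start the forecaster offered 4.0 kcal/mol, which is 1.3 kcal/mol too high. In the chair the total pucker of the ring is 0.53 Å, at the saddle point 0.57 Å, in the twist-boat 0.74 Å. The potential imitates ωB97M-V in def2-TZVPD. Keep that source in mind when you quote these figures, and look next at the ring nitrogens. At the transition state the total of the bond angles around N5 comes to 336°; it is about 340° in the chair and about 335° in the twist-boat. The angle sum at N6 reads 360° in the transition structure, against about 360° in the chair and about 360° in the twist-boat. Our note stops at the twist-boat. The other chair lies beyond this step and was not computed.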